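Start with what sits around the reacting carbons in this drawing: `CN1[CH2:8][C:2](c2cccc(F)c2)=[C:9](C)[CH2:1]1>>Cn1[cH:8][c:2](-c2cccc(F)c2)[c:9](C)[cH:1]1.[H][H]`. The step drawn here, read from left to right, is a loss of dihydrogen from a five-membered ring (a 1,4-elimination across the ring). The starting material is a dihydropyrrole, a five-membered ring of one nitrogen and four carbons. The ring nitrogen carries a methyl group and has a methylene carbon on either side, C8 and C1. These two carbons give up the hydrogens: C8 holds H8 and C1 holds H1, and each also holds one further hydrogen that stays in place. Neither carries any group beyond its two hydrogens. Their other neighbours are the two alkene carbons. C2, bonded to C8, bears a phenyl ring with a fluorine meta to the point of attachment. C9, bonded to C1, bears a methyl group. No hydrogen stands on C2 or C9. Now the bond changes. H8-C8 breaks and C1-H1 breaks, and H8 and H1 leave through a new H8-H1 bond as one molecule of dihydrogen, `[H][H]`. Within the ring, C8-C2 rises to a double bond, C9-C1 rises to a double bond, and C2-C9 drops to a single bond. The ring skeleton stays intact, with no carbon-carbon or carbon-nitrogen bond opening or closing. What is new in the pyrrole that remains, `C[c:9]1[cH:1]n(C)[cH:8][c:2]1-c1cccc(F)c1`, is this pair of double bonds, with one hydrogen left on each of C8 and C1, while the fluorophenyl ring stays on C2 and the methyl group on C9. Geometries from B3LYP-D3(BJ)/def2-SVP; on them electronic energies in the gas phase, barriers from the reactant at its lowest located minimum. This step's barrier reads 47.2 kcal/mol at B3LYP/def2-SVP and 45.7 kcal/mol at B3LYP-D3(BJ)/def2-SVP, a move by -1.5 kcal/mol. The class's own record, 149 steps computed alike: a median move of -1.5 kcal/mol, eight of ten from -2.1 kcal/mol to -0.9 kcal/mol: this step lies inside that span. Add the class's median to a barrier at B3LYP/def2-SVP: in eight of ten or more of these steps the sum lay within 0.6 kcal/mol of the barrier at B3LYP-D3(BJ)/def2-SVP; on a next step of the class allow for as much. On this step itself 47.2 kcal/mol with the median added gives 45.7 kcal/mol, 0.0 kcal/mol from the 45.7 kcal/mol at B3LYP-D3(BJ)/def2-SVP: within that allowance.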